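`CC[CH2:8][C@H:4](CC)[O:1][C:7](SC)=[S:5]>>CC/[CH:8]=[CH:4]/CC.CS[C:7](=[O:1])[SH:5]`

`CC[C@H:4]([CH2:8]C(F)(F)F)[O:1][C:7](SC)=[S:5]>>CC/[CH:4]=[CH:8]/C(F)(F)F.CS[C:7](=[O:1])[SH:5]`

The two reactions drawn here belong to one class: read from left to right, each is a Chugaev elimination.

One change between the two structures: the group on C8 is an ethyl group in the ethyl member and a trifluoromethyl group in the trifluoromethyl member. Each reactant is a methyl xanthate of a secondary alcohol: C4 carries O1, O1 is bonded to C7, and C7 carries the thione sulfur S5 and a methylthio group. C4 also bears an ethyl group in both members, and its neighbour C8 bears H8.

Same bond changes in both reactions. H8-S5 forms, C8-H8 breaks and C4-O1 breaks. C8-C4 rises to a double bond, O1-C7 rises to a double bond, and C7-S5 drops to a single bond. The reacting atoms form a ring of six atoms: H8, S5, C7, O1, C4 and C8. So the changed group sits directly on a reacting atom, the carbon that gives up H8.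

Products: the ethyl member gives a trans alkene with an ethyl group on each alkene carbon. The trifluoromethyl member gives a trans alkene with an ethyl group on C4 and the trifluoromethyl group on C8. Both also give one small molecule: C7 with carbonyl oxygen O1, the methylthio group, and S5 as a thiol carrying the former H8.

The barriers are given at B3LYP-D3(BJ)/def2-SVP, in the gas phase, all of them; no lower barrier is named where the two lie within 1.0 kcal/mol; the zero of both barriers is the reactant at its lowest located minimum; both kinds of energy are computed on one set of geometries, optimised at B3LYP-D3(BJ)/def2-SVP, with the harmonic frequencies from there; the free energies are for 298.15 K, each molecule taken as an ideal gas at 1 atm.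

For the ethyl member the barrier in electronic energy is 34.5 kcal/mol, for the trifluoromethyl member it is 37.4 kcal/mol, a gap of 2.9 kcal/mol with the ethyl member as the lower.

In free energy the calculation gives 29.5 kcal/mol for the ethyl member and 31.7 kcal/mol for the trifluoromethyl member; between the two lies a gap of 2.2 kcal/mol, the ethyl member being the lower.

The ethyl member's barrier moves by -5.0 kcal/mol from electronic energy to free energy, the trifluoromethyl member's by -5.7 kcal/mol; taken as the trifluoromethyl member's barrier less the ethyl member's, the gap is +2.9 kcal/mol in electronic energy and +2.2 kcal/mol in free energy, a move of 0.7 kcal/mol.

For the 119 pairs counted in this class, which 134 reactions make up, by size, the median move is 5.3 kcal/mol for a barrier and 0.7 kcal/mol for a gap, and eight gaps of ten move by 1.5 kcal/mol or less; where the gap is called in electronic energy, in 86 pairs, the order holds in free energy in 69, turns in none and is too close to call in 17; the class's count takes in this pair too.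

When a further pair of the class is taken up, what the gap is in electronic energy serves as the estimate in free energy, and eight of ten stay within 1.5 kcal/mol of that; a single barrier is another matter: its median move, 5.3 kcal/mol, is at least twice the gap's, 0.7 kcal/mol; none of these numbers says how accurate the harmonic treatment is.

With 0.7 kcal/mol, the move of this pair's gap lies within the allowance of 1.5 kcal/mol; the ethyl member has the lower barrier in electronic energy and in free energy alike: the order holds.

How often such an estimate holds was counted on some computed cases of the class; for further cases it may hold less often.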